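Note to self, start from the groups. In `c1ccc([C:1]([CH:4]=[C:8]=[O:3])=[O:7])cc1` the phenyl ring sits on C1, which is also the ketone carbon, doubly bonded to O7. Next to C1 stands C4, a carbon with one hydrogen, and C4 is doubly bonded to C8, the ketene carbon, which in turn is doubly bonded to O3. In `CS[C:5]#[CH:10]` a methylthio group sits on C5, one end of the triple bond, and the other end, C10, bears a hydrogen. The whole step as drawn: `c1ccc([C:1]([CH:4]=[C:8]=[O:3])=[O:7])cc1.CS[C:5]#[CH:10]>>CS[c:5]1[o:7][c:1](-c2ccccc2)[cH:4][c:8](=[O:3])[cH:10]1`. As drawn, from left to right, this step is a [4+2] cycloaddition of an alpha-oxoketene with an alkyne to a 4H-pyran-4-one.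

O7, C1, C4 and C8 make the four-atom chain; C5 and C10 make the two-atom unit. Two bonds form, both between the two molecules. O7-C5 forms: the ketone oxygen attaches to the alkyne carbon with the methylthio group. C8-C10 forms: the ketene carbon attaches to the alkyne carbon with the hydrogen. Within the ketene molecule, O7-C1 drops to a single bond, C1-C4 rises to a double bond, and C4-C8 drops to a single bond. In the alkyne, C5-C10 drops to a double bond. No atom leaves, and no bond of the phenyl ring or the methylthio group changes. New in the product is a six-membered ring with O7 as its ring oxygen, joined to C1 and C5. C1 keeps the phenyl ring, C5 keeps the methylthio group, C8 is now a ring carbon bearing O3 as its carbonyl oxygen, and C4 and C10 each keep their hydrogen.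

The geometries come from B3LYP-D3(BJ)/def2-SVP; the barriers, electronic energies in the gas phase, count from the separated molecules. This step's barrier reads 5.2 kcal/mol at B3LYP-D3(BJ)/def2-SVP and 8.1 kcal/mol at B3LYP-D3(BJ)/def2-TZVP, a move by +2.9 kcal/mol. Its class, 127 steps computed alike, has a median of +3.4 kcal/mol for that change, with eight of ten from +2.9 kcal/mol to +4.1 kcal/mol: this step lies at the lower edge of that span. What to allow for on a next step of this class computed alike: 0.7 kcal/mol around the barrier at B3LYP-D3(BJ)/def2-SVP with the class's median added, as in eight of ten or more of these steps. For this step too the sum came within the allowance: 8.6 kcal/mol, 0.5 kcal/mol from its barrier at B3LYP-D3(BJ)/def2-TZVP; with nothing added the two barriers lie 2.9 kcal/mol apart; this step is itself among the 127 steps counted.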